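`Br[C:4]#[N+:8][O-:6].O=C(OCc1ccccc1)[CH:5]=[CH2:1]`

I start with the ring of five reacting atoms at the saddle point: C4, N8, O6, C5 and C1. Here is the step as drawn: `Br[C:4]#[N+:8][O-:6].O=C(OCc1ccccc1)[CH:5]=[CH2:1]>>O=C(OCc1ccccc1)[C@H:5]1[O:6][N:8]=[C:4](Br)[CH2:1]1`. The step drawn here, read from left to right, is a 1,3-dipolar cycloaddition of a nitrile oxide to an alkene.

I read the left partner. C4 carries the bromine and a triple bond to N8. N8 carries a formal plus charge and O6 a formal minus charge. I read the right partner. C5 and C1 share a double bond, C1 is the methylene end, and C5 bears the ester group. Now the product. C4 is bonded to C1 and O6 to C5, so a ring closes. Two bonds form: C4-C1 and O6-C5. C1-C5 drops to a single bond. C4-N8 is drawn triple on the left and double on the right. The bromine stays on C4 and the ester group stays on C5.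

That settles the structures. The energies are open. How high is the saddle point above the separated molecules? What number does each level give for it? How much energy lies between the two sides? I take these in turn.

The saddle point and the minima on both sides were optimised at B3LYP-D3(BJ)/def2-SVP. Every other level is a single point on those geometries. I fix the convention now: the level is B3LYP-D3(BJ)/def2-SVP in the gas phase, the energies are given in electronic energy and a barrier is counted from the separated molecules, unless something else is named.

I begin with the barrier on the optimised structures, and the calculation gives a barrier that comes to 2.6 kcal/mol above the separated molecules, in electronic energy at B3LYP-D3(BJ)/def2-SVP in the gas phase. The next name on my list is PBE0-D3(BJ)/def2-TZVP. Its single point yields a barrier that comes to 5.0 kcal/mol above the separated molecules, in electronic energy at PBE0-D3(BJ)/def2-TZVP//B3LYP-D3(BJ)/def2-SVP in the gas phase. Third on my list is ωB97X-D/def2-SVP. Here I get a barrier that comes to 7.3 kcal/mol above the separated molecules, in electronic energy at ωB97X-D/def2-SVP//B3LYP-D3(BJ)/def2-SVP in the gas phase.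

Now the two sides of the step. I write down a reaction energy of -48.1 kcal/mol between the separate, relaxed molecules of the two sides, in electronic energy at B3LYP-D3(BJ)/def2-SVP in the gas phase. The next single point brings a reaction energy of -52.6 kcal/mol between the separate, relaxed molecules of the two sides, in electronic energy at PBE0-D3(BJ)/def2-TZVP//B3LYP-D3(BJ)/def2-SVP in the gas phase. The third brings a reaction energy of -53.8 kcal/mol between the separate, relaxed molecules of the two sides, in electronic energy at ωB97X-D/def2-SVP//B3LYP-D3(BJ)/def2-SVP in the gas phase.

I turn to the shifts of the barrier, in the same order of levels. Set against B3LYP-D3(BJ)/def2-SVP, PBE0-D3(BJ)/def2-TZVP//B3LYP-D3(BJ)/def2-SVP raises the barrier, counted from the separated molecules, by 2.4 kcal/mol; both barriers are in electronic energy in the gas phase. For the remaining level, set against B3LYP-D3(BJ)/def2-SVP, ωB97X-D/def2-SVP//B3LYP-D3(BJ)/def2-SVP raises the barrier, counted from the separated molecules, by 4.7 kcal/mol; both barriers are in electronic energy in the gas phase.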